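`Clc1ccc([C:5]2=[CH:3][C@H:4]3[CH:9]=[CH:8][C@@H:10]2[CH2:7][CH2:2]3)cc1`

Start with what sits where on the drawing. The reactant is a six-membered ring spanned by a two-carbon bridge. C4 and C10 are the bridgeheads, each with one hydrogen, and the bridge runs from C10 through C7 and C2 to C4. C7 and C2 are plain methylene groups. Right next to C10 stands C5, which carries the para-chlorophenyl group and is double-bonded to C3, and C3 is attached to C4. The aryl group therefore sits one atom away from C10 and two atoms away from C4. The other double bond, C8-C9, spans the far side of the ring and carries no substituent.

The step as drawn is `Clc1ccc([C:5]2=[CH:3][C@H:4]3[CH:9]=[CH:8][C@@H:10]2[CH2:7][CH2:2]3)cc1>>Clc1ccc(-[c:5]2[cH:3][cH:4][cH:9][cH:8][cH:10]2)cc1.[CH2:7]=[CH2:2]`. Two bonds break, C4-C2 and C10-C7. C7-C2 rises to a double bond, and the bridge leaves as ethylene. The six-membered ring ends up as a benzene ring that still holds the para-chlorophenyl group on C5.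

The step drawn here, read from left to right, is a retro-Diels-Alder loss of an alkene from a bicyclooctadiene to an arene.

From the structures alone, one would expect the electrons to shift around a closed loop, with one transition state and no intermediate. The forecaster reasoned that the new benzene ring would make the step strongly downhill. A step like that should have an early transition state. The forecaster expected a barrier well below what breaking two ordinary single bonds would cost. Some of the gain from the new ring should already be available at the saddle point. The only asymmetry should come from the aryl group on C5. The forecaster argued that electron deficiency or radical character at C4 would spread onto C5 and gain from the aryl group. The same character at C10 would put nothing on C5. C4-C2 should therefore change before C10-C7.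

Now to the calculation and the two bonds that tie the bridge to the ring. Unless something else is named, an energy here is an electronic energy at B3LYP-D3(BJ)/def2-SVP in the gas phase, and a barrier is counted from the minimum at the reactant end of the path. By bond order is meant the Wiberg bond order in the IAO basis, by charge the IAO charge.

Where along the path does the saddle point sit?

The transition state lies at 44% of the stretch of the path in which the bonds change. The blind forecast that the transition state would be early does not hold: judged by how far the bond changes have come, the transition state is central.

There, C4-C2 and C10-C7 are the bonds to read: at 44% of the stretch of the path in which the bonds change the electronic energy at B3LYP-D3(BJ)/def2-SVP in the gas phase is 29.3 kcal/mol above the minimum at the reactant end of the path, with C4-C2 at 2.11 Å (bond order 0.47), C10-C7 at 2.09 Å (0.49). The climb to that point comes out as a 29.3 kcal/mol barrier in electronic energy above the minimum at the reactant end of the path at B3LYP-D3(BJ)/def2-SVP in the gas phase. Beside it stands a 35.4 kcal/mol barrier in electronic energy above the minimum at the reactant end of the path at ωB97M-V/def2-TZVP//B3LYP-D3(BJ)/def2-SVP in the gas phase. On the height, the blind forecast of 36.0 kcal/mol for the barrier in electronic energy above the minimum at the reactant end of the path at B3LYP-D3(BJ)/def2-SVP in the gas phase was 6.7 kcal/mol too high.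

Do the two bonds go one after the other, or together?

The blind forecast that C4-C2 would change before C10-C7 along the path does not hold: along the path C4-C2 and C10-C7 change together. C4-C2 reaches half of its change at 44% of the stretch of the path in which the bonds change, and C10-C7 reaches half of its change at 45% of that stretch. As for the shape of the path, the blind forecast that the path would run in one stage holds: along the path the bonds change in one stage.

Then come back to C4-C2 and C10-C7: at 77% of the stretch of the path in which the bonds change the electronic energy at B3LYP-D3(BJ)/def2-SVP in the gas phase is 18.0 kcal/mol above the minimum at the reactant end of the path, with C4-C2 at 2.43 Å (bond order 0.12), C10-C7 at 2.41 Å (0.13). At 77% of that stretch the path is not yet at its end: the energy there lies 23.2 kcal/mol above the minimum at the product end of the path. The calculation gives a -5.2 kcal/mol reaction energy in electronic energy between the minima at the two ends of the path at B3LYP-D3(BJ)/def2-SVP in the gas phase.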